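Start with the bonds that have to be made and broken in `C[N:7]=[C:8]=[N:1]c1ccc(Cl)cc1.C[C:2](=[O:6])[OH:5]>>C/[N:7]=[C:8](/[NH:1]c1ccc(Cl)cc1)[O:6][C:2](C)=[O:5]`: N1-H5 forms, C8-O6 forms, and O5-H5 breaks. What do those labels tell you about the two molecules? C8 is the central carbon of the carbodiimide, flanked by N1, which carries the chlorophenyl ring, and by N7, which carries the methyl group. The acid brings two oxygens on C2: O5, which holds H5, and O6, the carbonyl oxygen. Where does H5 go? It moves from O5 to N1. And O6? It bonds to C8. The drawing also asks for two changes inside the acid: C2-O5 rises to a double bond and O6-C2 drops to a single bond. On the other partner, N1-C8 drops to a single bond.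

The step drawn here, read from left to right, is an addition of a carboxylic acid to a carbodiimide over a ring of six, giving the O-acylisourea.

The saddle point and the minima on both sides were optimised at B3LYP-D3(BJ)/def2-SVP. Two further levels, B3LYP/6-31G(d) and ωB97X-D/def2-TZVP, come in as single points on those structures. So you have three questions to keep open. What does each change of level do to the barrier? How high is the barrier at each level? And how high is it when you count from the complex of the two partners?

What follows is electronic energy at B3LYP-D3(BJ)/def2-SVP in the gas phase, with each barrier counted from the separated molecules, wherever nothing else is named.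

Take the shifts before the barriers. What happens with the first of the two single-point levels? Going from B3LYP-D3(BJ)/def2-SVP to B3LYP/6-31G(d)//B3LYP-D3(BJ)/def2-SVP, in electronic energy in the gas phase, raises the barrier, counted from the separated molecules, by 6.4 kcal/mol. And with the second? Going from B3LYP-D3(BJ)/def2-SVP to ωB97X-D/def2-TZVP//B3LYP-D3(BJ)/def2-SVP, in electronic energy in the gas phase, raises the barrier, counted from the separated molecules, by 7.6 kcal/mol.

Now for the barriers themselves, level by level. With the saddle point and the minima on both sides kept as optimised at B3LYP-D3(BJ)/def2-SVP, the barrier in electronic energy above the separated molecules in the gas phase comes to 1.5 kcal/mol at B3LYP-D3(BJ)/def2-SVP, 7.9 kcal/mol at B3LYP/6-31G(d) and 9.1 kcal/mol at ωB97X-D/def2-TZVP.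

Next, change the starting point. Suppose you count from the complex of the two partners: how high is the saddle point then? From that complex the calculation arrives at a 15.5 kcal/mol barrier at B3LYP-D3(BJ)/def2-SVP in the gas phase, in electronic energy, above the complex of the two partners. Counted from the complex of the two partners the barrier in electronic energy at B3LYP-D3(BJ)/def2-SVP in the gas phase is 14.0 kcal/mol higher than counted from the separated molecules. Keep basis-set superposition in mind: with a double-zeta basis, partners that sit close use each other's basis functions, so the complex and the saddle point both come out a few kcal/mol too low relative to the separated molecules.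

Now turn to the other end of the path, where `C/[N:7]=[C:8](/[NH:1]c1ccc(Cl)cc1)[O:6][C:2](C)=[O:5]` stands with the former H5 on N1 and O6 on C8. How much energy separates the two sides of the step? The optimised structures come out with a reaction energy of -19.6 kcal/mol at B3LYP-D3(BJ)/def2-SVP in the gas phase, in electronic energy, between the separate, relaxed molecules of the two sides. Next comes a reaction energy of -14.4 kcal/mol at B3LYP/6-31G(d)//B3LYP-D3(BJ)/def2-SVP in the gas phase, in electronic energy, between the separate, relaxed molecules of the two sides. The remaining entry is a reaction energy of -14.4 kcal/mol at ωB97X-D/def2-TZVP//B3LYP-D3(BJ)/def2-SVP in the gas phase, in electronic energy, between the separate, relaxed molecules of the two sides.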